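Look at the structures before anything else, class: `Cc1ccc([C:5]([CH:7]=[CH2:8])=[N+:3]=[N-:4])cc1>>Cc1ccc([C:5]2=[CH:7][CH2:8][N:4]=[N:3]2)cc1`. What sits on the reacting atoms? C5 carries the para-methylphenyl ring, the vinyl group and the diazo nitrogens, with N3 bonded directly to it and N4 at the outer end. N3 bears a formal positive charge and N4 a formal negative one. C7 is the inner vinyl carbon, next to C5, and C8 is the methylene end of the vinyl group. The product on the right holds a five-membered ring. Which bonds change? C8-N4 forms, C7-C5 rises to a double bond, and C8-C7 and C5-N3 each drop to a single bond.

The step drawn here, read from left to right, is a 1,5-electrocyclisation of a vinyldiazo compound to a 3H-pyrazole.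

What is open, then? How high is the barrier of this step? And when you say "the barrier", which number do you mean, given that one saddle point can be quoted in several kinds of energy? Let us fix the convention: the level is ωB97M-V/def2-TZVP//B3LYP-D3(BJ)/def2-SVP in the gas phase and the energies are given in electronic energy, unless something else is named; a barrier is counted from the minimum at the reactant end of the path.

How high is the saddle point? The calculation gives a barrier of 24.5 kcal/mol in electronic energy above the minimum at the reactant end of the path at ωB97M-V/def2-TZVP//B3LYP-D3(BJ)/def2-SVP in the gas phase. That is your starting number, and now you walk through the kinds of energy one at a time.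

Zero-point energy is the energy of vibration that every molecule retains even in its lowest vibrational state. With that term in place you arrive at a barrier of 23.7 kcal/mol in electronic energy with zero-point energy above the minimum at the reactant end of the path at ωB97M-V/def2-TZVP//B3LYP-D3(BJ)/def2-SVP in the gas phase. Going from electronic energy to electronic energy with zero-point energy at B3LYP-D3(BJ)/def2-SVP in the gas phase moves the barrier, counted from the minimum at the reactant end of the path, by 0.9 kcal/mol, which counts as about the same.

What comes next? Here you read a barrier of 22.9 kcal/mol in enthalpy above the minimum at the reactant end of the path at ωB97M-V/def2-TZVP//B3LYP-D3(BJ)/def2-SVP in the gas phase. Going from electronic energy to enthalpy at B3LYP-D3(BJ)/def2-SVP in the gas phase lowers the barrier, counted from the minimum at the reactant end of the path, by 1.6 kcal/mol.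

And free energy? For this step you find a barrier of 24.3 kcal/mol in free energy (harmonic, 1 atm) above the minimum at the reactant end of the path at ωB97M-V/def2-TZVP//B3LYP-D3(BJ)/def2-SVP in the gas phase. Going from electronic energy to free energy (harmonic, 1 atm) at B3LYP-D3(BJ)/def2-SVP in the gas phase moves the barrier, counted from the minimum at the reactant end of the path, by 0.2 kcal/mol, which counts as about the same.

What about the low modes? Treat them the other way and you come to a barrier of 24.3 kcal/mol in free energy (low modes after Grimme, 1 atm) above the minimum at the reactant end of the path at ωB97M-V/def2-TZVP//B3LYP-D3(BJ)/def2-SVP in the gas phase.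

And the standard state? Change it and you have a barrier of 24.3 kcal/mol in free energy (harmonic, 1 M) above the minimum at the reactant end of the path at ωB97M-V/def2-TZVP//B3LYP-D3(BJ)/def2-SVP in the gas phase, alongside a barrier of 24.3 kcal/mol in free energy (low modes after Grimme, 1 M) above the minimum at the reactant end of the path at ωB97M-V/def2-TZVP//B3LYP-D3(BJ)/def2-SVP in the gas phase.

Where does the step lead? The path ends with a -15.6 kcal/mol reaction energy in electronic energy between the minima at the two ends of the path at ωB97M-V/def2-TZVP//B3LYP-D3(BJ)/def2-SVP in the gas phase. Beside it stands a -8.9 kcal/mol reaction energy in electronic energy between the minima at the two ends of the path at B3LYP-D3(BJ)/def2-SVP in the gas phase.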